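In `C[C:4]#[C:5]C.Cl[B:1](Cl)[Cl:8]>>C/[C:4](=[C:5](\C)[Cl:8])[B:1](Cl)Cl` two bonds have to form, C4-B1 and C5-Cl8, and one has to break, B1-Cl8. Cl8 starts on B1 and ends on C5, and C4-C5, drawn triple on the left, is drawn double on the right. C4 and C5 each keep their methyl group, and B1 keeps its other two chlorine atoms. The step drawn here, read from left to right, is a haloboration of an alkyne, boron and the halogen adding to one side over four centres.

A sceptic wants three things settled before accepting any figure for this step. How high is the saddle point? In which kind of energy is that height expressed? From which starting point is it counted? A barrier means nothing until its terms are fixed. Unless something else is named, an energy here is an electronic energy at ωB97M-V/def2-TZVP on geometries from B3LYP-D3(BJ)/def2-SVP in the gas phase, and a barrier is counted from the separated molecules. On those terms the calculation finds a barrier of 11.6 kcal/mol in electronic energy above the separated molecules at ωB97M-V/def2-TZVP//B3LYP-D3(BJ)/def2-SVP in the gas phase.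

That figure is bare electronic energy, and the molecules vibrate. What has to be known next is what the vibrations do to it. With zero-point energy the step has a barrier of 12.6 kcal/mol in electronic energy with zero-point energy above the separated molecules at ωB97M-V/def2-TZVP//B3LYP-D3(BJ)/def2-SVP in the gas phase. The next kind of energy brings a barrier of 11.8 kcal/mol in enthalpy above the separated molecules at ωB97M-V/def2-TZVP//B3LYP-D3(BJ)/def2-SVP in the gas phase. Does the figure stay put once free energy enters? The calculation has a barrier of 24.4 kcal/mol in free energy (harmonic, 1 atm) above the separated molecules at ωB97M-V/def2-TZVP//B3LYP-D3(BJ)/def2-SVP in the gas phase.

Soft vibrations need a separate look. The treatment of low modes after Grimme gives each vibration an entropy between that of a harmonic oscillator and that of a free rotor, the closer to the rotor the softer the vibration, and keeps zero-point energy and enthalpy harmonic. That treatment brings a barrier of 24.0 kcal/mol in free energy (low modes after Grimme, 1 atm) above the separated molecules at ωB97M-V/def2-TZVP//B3LYP-D3(BJ)/def2-SVP in the gas phase.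

The standard state is the remaining assumption to test. Harmonic modes then give a barrier of 22.5 kcal/mol in free energy (harmonic, 1 M) above the separated molecules at ωB97M-V/def2-TZVP//B3LYP-D3(BJ)/def2-SVP in the gas phase. With the same change of standard state, Grimme's treatment gives a barrier of 22.1 kcal/mol in free energy (low modes after Grimme, 1 M) above the separated molecules at ωB97M-V/def2-TZVP//B3LYP-D3(BJ)/def2-SVP in the gas phase.

Every figure so far starts from the separated molecules. The two partners can also meet in a complex, and the sceptic asks what the count looks like from there. From that zero the calculation reports a barrier of 16.5 kcal/mol in electronic energy above the complex of the two partners at ωB97M-V/def2-TZVP//B3LYP-D3(BJ)/def2-SVP in the gas phase. Grimme's treatment at the same zero comes to a barrier of 19.1 kcal/mol in free energy (low modes after Grimme, 1 atm) above the complex of the two partners at ωB97M-V/def2-TZVP//B3LYP-D3(BJ)/def2-SVP in the gas phase. How far apart do the two zeros lie? Counted from the complex of the two partners the barrier in electronic energy at B3LYP-D3(BJ)/def2-SVP in the gas phase is 7.1 kcal/mol higher than counted from the separated molecules. Keep basis-set superposition in mind: with a double-zeta basis, partners that sit close use each other's basis functions, so the complex and the saddle point both come out a few kcal/mol too low relative to the separated molecules.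

Where does the step lead? The step ends with a -8.4 kcal/mol reaction energy in electronic energy between the minima at the two ends of the path at ωB97M-V/def2-TZVP//B3LYP-D3(BJ)/def2-SVP in the gas phase. The geometry level shows a -8.3 kcal/mol reaction energy in electronic energy between the minima at the two ends of the path at B3LYP-D3(BJ)/def2-SVP in the gas phase.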